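Here is the structure: `C[N:7](C(=O)NCCCOc1ccc2nc(O)ccc2c1)[C@H:2]1[C@H:5]([OH:3])[CH2:9][CH2:6][CH2:1][CH2:8]1`. Start at the far end, at the quinoline, a pair of fused six-membered rings with a hydroxyl group on the carbon beside the ring nitrogen. Both energies and geometries are those of a neural network potential, OrbMol v2. Now walk along the molecule with me. From the other, all-carbon ring of the quinoline, an ether oxygen leads into a propyl chain. That chain ends at a nitrogen bearing one hydrogen, and this nitrogen joins a carbonyl carbon. The carbonyl completes a urea with N7, which carries a methyl group and bonds to C2. There you arrive at the moving part, the six-membered ring C2-C8-C1-C6-C9-C5. Its neighbours C2 and C5 hold the only ring substituents: the urea nitrogen N7 on C2, and the hydroxyl group O3-H3 on C5. The rest of the ring, C9, C6, C1 and C8, carries hydrogens alone. What happens here is a cyclohexane ring passing out of its chair. The drawing fixes the configuration at C2 and C5, yet it leaves the shape of the ring open. Which chair do you start from? The chair is the one in which N7 on C2 is equatorial and O3 on C5 is equatorial. Where does the ring go? The two minima are a chair and a twist-boat. How deep is the pucker along the way? The total pucker of the ring moves from 0.58 Å through 0.58 Å at the top of the barrier to 0.76 Å. Does the hydroxyl group stay still? A turn about C5-O3 comes with the motion. The potential was fitted to ωB97M-V with def2-TZVPD. What does the climb cost? Gas-phase electronic energy is meant, measured from the starting minimum. The path crosses a saddle point 9.8 kcal/mol above the start. The path was traced from one starting conformer. The end lies 5.8 kcal/mol above the start. From that end you face a return barrier of 4.0 kcal/mol. Other ways out of this chair, and the other chair, were not computed.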